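`CC(=O)[CH2:7][C@H:8](c1ccccc1)[O:3][C:2](C)=[O:5]`

Note to self, start with the bonds to make and break: H7, C7, C8 and O3 are the atoms to watch in `CC(=O)[CH2:7][C@H:8](c1ccccc1)[O:3][C:2](C)=[O:5]>>CC(=O)/[CH:7]=[CH:8]/c1ccccc1.C[C:2](=[O:3])[OH:5]`. The step drawn here, read from left to right, is an ester pyrolysis (syn elimination of an acid from a carboxylic or carbonic ester).

New on the product side is H7-O5; gone are H7-C7 and C8-O3. H7 passes from C7 to O5, and O3 leaves C8 while staying on C2.

The left side is one molecule, a methyl ketone. Its carbonyl carbon is bonded to C7, a methylene carbon that holds H7 and one other hydrogen. C7 is bonded to C8, the stereocentre, which holds a phenyl ring, one hydrogen and O3. O3 ties C8 to C2, the carbonyl carbon of an acetate group, where O5 is the carbonyl oxygen and a methyl group is the third partner.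

The right side is two molecules. One is an enone: C7 keeps the acetyl group and C8 the phenyl ring, these two stand trans across the new double bond, and C8 is a stereocentre no longer. The other is acetic acid, built from C2, its methyl group, O3, O5 and H7.

C7-C8 rises to a double bond. O3-C2 rises to a double bond as well, and C2-O5 drops to a single bond, so the two oxygens of the acetate swap roles: O3 is the carbonyl oxygen of the acid and O5 its hydroxyl oxygen.

At the transition state the reacting atoms form a ring of six atoms. Its shape is s-cis: the ketone carbonyl group on C7 has its oxygen on the same side of its bond to C7 as the forming double bond C7-C8.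

By reaction energy is meant the difference between the separate, relaxed molecules of the two sides; all energies are electronic energies in the gas phase; both levels are run on one set of geometries, from B3LYP-D3(BJ)/def2-SVP. For this step the calculation gives a reaction energy of 5.9 kcal/mol at B3LYP/def2-SVP and of 13.7 kcal/mol at B3LYP-D3(BJ)/def2-SVP: the reaction energy shifts by +7.8 kcal/mol. Among the 220 steps counted for this class, the same change of level shifts the reaction energy by +4.8 kcal/mol in the median, by +3.9 kcal/mol to +6.5 kcal/mol in eight of ten; this step is among those counted and lies over that span. For a further step of this class, add 4.8 kcal/mol to its reaction energy at B3LYP/def2-SVP to estimate the one at B3LYP-D3(BJ)/def2-SVP, allowing 1.7 kcal/mol (how far that span reaches from its median); the margin is on the shift between the two levels alone, not on how accurate either level is. For this step the rule yields 5.9 kcal/mol plus 4.8 kcal/mol, that is 10.7 kcal/mol, where B3LYP-D3(BJ)/def2-SVP gives 13.7 kcal/mol, a gap of 3.0 kcal/mol, outside the margin.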